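`C[C:1][O:4]C.C[SiH:2](C)c1ccoc1`

Bonds to track, by label: C1-Si2 and C1-H2 are the ones to make, Si2-H2 the one to break, and the whole step as drawn is `C[C:1][O:4]C.C[SiH:2](C)c1ccoc1>>C[C@@H:1]([O:4]C)[Si:2](C)(C)c1ccoc1`. The step drawn here, read from left to right, is an insertion of a singlet carbene into the Si-H bond of a hydrosilane. Left side, two molecules. The carbene is `C[C:1][O:4]C`. Its C1 is the carbene carbon, drawn with two bonds and no hydrogen. C1 bears a methoxy group through O4, and a methyl group is its other substituent. The hydrosilane is `C[SiH:2](C)c1ccoc1`, with H2 as the one hydrogen on Si2. The silicon also bears two methyl groups and a five-membered furan ring, attached through a ring carbon one atom removed from the ring oxygen. Right side, one molecule: `CO[C@H](C)[Si](C)(C)c1ccoc1`, or with its labels `C[C@@H:1]([O:4]C)[Si:2](C)(C)c1ccoc1`. The new C1-Si2 bond joins the carbene carbon to the silicon. The new C1-H2 bond puts H2 on carbon, and with Si2-H2 gone the silicon has C1 in the place of that hydrogen. C1 has four bonds in the product, to four different substituents, and it is drawn as a stereocentre with one configuration. Geometries, harmonic frequencies and energies are all computed at B3LYP-D3(BJ)/def2-SVP in the gas phase; both reaction energies are taken between the separate, relaxed molecules of the two sides, the reactant side's energy being taken off the product side's; the class is one in which two molecules become one; each species counts as an ideal gas at 1 atm, 298.15 K. This step has an electronic reaction energy of -77.0 kcal/mol; in free energy it stands at -58.8 kcal/mol: a correction of +18.2 kcal/mol. By itself the entropy term is +13.6 kcal/mol: of two molecules' translation and rotation only one molecule's is left in the product; the remaining +4.6 kcal/mol of the correction comes from zero-point energy and thermal enthalpy. Over 22,021 computed steps of every class in which two molecules become one (up to 28 non-hydrogen atoms), the corrections have their median at +18.1 kcal/mol; +16.1 kcal/mol to +19.7 kcal/mol holds four in five; a step of an unknown class can go by this: add 18.1 kcal/mol to its electronic reaction energy, give or take 2.0 kcal/mol. The margin is too narrow for some kinds of joining, though, whose correction is only about 15 kcal/mol. In this one class 39 steps are counted: median correction +16.8 kcal/mol, four fifths of them between +15.1 kcal/mol and +18.3 kcal/mol; this step lies inside that range. The finer rule puts the reaction energy in free energy of a further step of the class at its electronic reaction energy plus 16.8 kcal/mol, margin 1.7 kcal/mol (how far that range reaches from its median); the two margins come from how far the corrections scatter; the error of the level itself is in neither. The coarser rule, worked on this step, gives -58.9 kcal/mol where the calculation has -58.8 kcal/mol: 0.1 kcal/mol apart, inside the coarser rule's margin of 2.0 kcal/mol. By the class's rule the estimate is -77.0 kcal/mol plus 16.8 kcal/mol, or -60.2 kcal/mol: a gap of 1.4 kcal/mol to the computed -58.8 kcal/mol, inside that rule's margin of 1.7 kcal/mol; on this step the rule by the count of molecules is the closer of the two.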